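`CC(C)[C:4]1([S@@:2](C)=[O:8])CC[CH2:3]1`

How high is the barrier of this step, and which of its several numbers do I quote?

Start with the drawing, and take your time with it. C4 is a carbon of a four-membered ring. It carries an isopropyl group and the sulfur S2, and that sulfur holds a methyl group and the oxygen O8. The ring neighbour of C4 is C3, which carries the hydrogen H3. Drawn with labels, the step is `CC(C)[C:4]1([S@@:2](C)=[O:8])CC[CH2:3]1>>CC(C)[C:4]1=[CH:3]CC1.C[S:2][OH:8]`. The step drawn here, read from left to right, is a sulfoxide syn elimination. Reading the two sides, the H3-C3 bond breaks, the H3-O8 bond forms, the C4-S2 bond breaks, S2-O8 drops to a single bond, and C3-C4 rises to a double bond. The ring stays four-membered, and the sulfur leaves with its methyl group, O8 and H3.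

Now think as someone would who has only these structures. The forecaster reasoned that the C4-S2 bond would be somewhat long and weak on so substituted a carbon. It thought that neighbouring ring carbons would hold their groups nearly eclipsed, which would make the needed syn arrangement cheap to reach. The forecaster concluded that the barrier would lie a little below that of a plain alkyl case. For the overall energy, the forecaster reasoned that trading the C4-S2 and H3-C3 bonds for a pi bond and the H3-O8 bond would cost electronic energy. It expected the double bond in the four-membered ring to keep the step clearly uphill, with the departure of sulfur from C4 as a partial offset.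

Let us turn to the height itself. The setting, unless another is named: electronic energy, ωB97M-V/def2-TZVP//B3LYP-D3(BJ)/def2-SVP, the gas phase, with a barrier measured from the reactant at its lowest located minimum. The calculation gives a 38.0 kcal/mol barrier in electronic energy above the reactant at its lowest located minimum at ωB97M-V/def2-TZVP//B3LYP-D3(BJ)/def2-SVP in the gas phase. The blind forecast of 30.0 kcal/mol for the barrier in electronic energy above the reactant at its lowest located minimum at ωB97M-V/def2-TZVP//B3LYP-D3(BJ)/def2-SVP in the gas phase proved 8.0 kcal/mol too low.

That is only the first rung of a ladder, and each rung is a correct answer to a slightly different question. Next comes a 33.5 kcal/mol barrier in electronic energy with zero-point energy above the reactant at its lowest located minimum at ωB97M-V/def2-TZVP//B3LYP-D3(BJ)/def2-SVP in the gas phase. The rung above it is a 33.7 kcal/mol barrier in enthalpy above the reactant at its lowest located minimum at ωB97M-V/def2-TZVP//B3LYP-D3(BJ)/def2-SVP in the gas phase.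

The free energy of activation is the free energy of the saddle point minus that of the reactant, at a chosen temperature and standard state.

The harmonic treatment yields a 33.0 kcal/mol barrier in free energy (harmonic, 1 atm) above the reactant at its lowest located minimum at ωB97M-V/def2-TZVP//B3LYP-D3(BJ)/def2-SVP in the gas phase. Changing the standard state, we have a 33.0 kcal/mol barrier in free energy (harmonic, 1 M) above the reactant at its lowest located minimum at ωB97M-V/def2-TZVP//B3LYP-D3(BJ)/def2-SVP in the gas phase. The treatment of the low modes then gives a 33.0 kcal/mol barrier in free energy (low modes after Grimme, 1 atm) above the reactant at its lowest located minimum at ωB97M-V/def2-TZVP//B3LYP-D3(BJ)/def2-SVP in the gas phase. The final rung is a 33.0 kcal/mol barrier in free energy (low modes after Grimme, 1 M) above the reactant at its lowest located minimum at ωB97M-V/def2-TZVP//B3LYP-D3(BJ)/def2-SVP in the gas phase.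

Now to where the step leads. The density functional used for the geometry assigns a reaction energy of 7.0 kcal/mol in electronic energy between the minima at the two ends of the path at B3LYP-D3(BJ)/def2-SVP in the gas phase. The path has a reaction energy of 15.8 kcal/mol in electronic energy between the minima at the two ends of the path at ωB97M-V/def2-TZVP//B3LYP-D3(BJ)/def2-SVP in the gas phase. The step also carries a reaction energy of 22.2 kcal/mol in electronic energy between the separate, relaxed molecules of the two sides at ωB97M-V/def2-TZVP//B3LYP-D3(BJ)/def2-SVP in the gas phase. The blind forecast of 14.0 kcal/mol for the reaction energy in electronic energy between the separate, relaxed molecules of the two sides at ωB97M-V/def2-TZVP//B3LYP-D3(BJ)/def2-SVP in the gas phase proved 8.2 kcal/mol too low.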